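Bonds to make in `FC(F)(F)c1ccc([N:6]=[N+:1]=[N-:5])cc1.CS(=O)(=O)[C:2]#[N:3]>>CS(=O)(=O)[c:2]1[n:6](-c2ccc(C(F)(F)F)cc2)[n:1][n:5][n:3]1`: N6-C2 and N5-N3. Bonds to break: none as drawn. N6 is the azide nitrogen that carries the benzene ring with its trifluoromethyl group, and N5 is the terminal azide nitrogen. C2 is the nitrile carbon that carries the methylsulfonyl group, and N3 is the nitrile nitrogen. The product has a five-membered ring of one carbon and four nitrogens.

The step drawn here, read from left to right, is a 1,3-dipolar cycloaddition of an organic azide to a nitrile.

A note to myself: one saddle point, several numbers called the barrier. Which kind of energy is being quoted? From which zero is it counted? How far apart do the numbers lie for this pair of molecules?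

Convention for these notes: what follows is electronic energy at ωB97M-V/def2-TZVP on geometries from B3LYP-D3(BJ)/def2-SVP in the gas phase wherever nothing else is named, with each barrier counted from the separated molecules. Start with the bare number: azide and nitrile face a barrier in electronic energy above the separated molecules at ωB97M-V/def2-TZVP//B3LYP-D3(BJ)/def2-SVP in the gas phase that comes to 17.8 kcal/mol.

Zero-point energy is the vibrational energy that a molecule retains at absolute zero. Once it is included at both ends of the climb, the pair faces a barrier in electronic energy with zero-point energy above the separated molecules at ωB97M-V/def2-TZVP//B3LYP-D3(BJ)/def2-SVP in the gas phase that comes to 18.7 kcal/mol. Enthalpy is the next rung, and there azide and nitrile face a barrier in enthalpy above the separated molecules at ωB97M-V/def2-TZVP//B3LYP-D3(BJ)/def2-SVP in the gas phase that comes to 18.3 kcal/mol. Free energy comes next, with the harmonic treatment taken up at the start: the pair faces a barrier in free energy (harmonic, 1 atm) above the separated molecules at ωB97M-V/def2-TZVP//B3LYP-D3(BJ)/def2-SVP in the gas phase that comes to 31.3 kcal/mol. The low modes are the next switch, and with Grimme's treatment the same pair faces a barrier in free energy (low modes after Grimme, 1 atm) above the separated molecules at ωB97M-V/def2-TZVP//B3LYP-D3(BJ)/def2-SVP in the gas phase that comes to 32.8 kcal/mol. The standard state is the final switch: the harmonic treatment then gives a barrier in free energy (harmonic, 1 M) above the separated molecules at ωB97M-V/def2-TZVP//B3LYP-D3(BJ)/def2-SVP in the gas phase that comes to 29.4 kcal/mol, and Grimme's treatment gives a barrier in free energy (low modes after Grimme, 1 M) above the separated molecules at ωB97M-V/def2-TZVP//B3LYP-D3(BJ)/def2-SVP in the gas phase that comes to 30.9 kcal/mol.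

So far every count began at the separated molecules. The two partners also meet in a complex at the reactant end of the path, and that minimum is a starting point of its own. How far apart do the two zeros lie? Counted from the complex of the two partners the barrier in electronic energy at B3LYP-D3(BJ)/def2-SVP in the gas phase is 8.7 kcal/mol higher than counted from the separated molecules. One caution: in a basis of this size each partner borrows the other's basis functions once the two are close, which lowers the complex and the transition state by a few kcal/mol against the separated molecules (basis-set superposition). Now back to the complex as a zero, for the azide and nitrile as a pair. Here the two molecules face a barrier in electronic energy above the complex of the two partners at ωB97M-V/def2-TZVP//B3LYP-D3(BJ)/def2-SVP in the gas phase that comes to 22.8 kcal/mol. The same pair also faces a barrier in free energy (low modes after Grimme, 1 M) above the complex of the two partners at ωB97M-V/def2-TZVP//B3LYP-D3(BJ)/def2-SVP in the gas phase that comes to 24.3 kcal/mol.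

The step has a reaction energy of -31.6 kcal/mol in electronic energy between the minima at the two ends of the path at ωB97M-V/def2-TZVP//B3LYP-D3(BJ)/def2-SVP in the gas phase.

The path shows a reaction energy of -28.9 kcal/mol in electronic energy between the minima at the two ends of the path at B3LYP-D3(BJ)/def2-SVP in the gas phase.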